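In `FC(F)[C:2]([CH:1]=[C:10]=[O:8])=[O:3].C[C:4]#[CH:6]>>C[c:4]1[o:3][c:2](C(F)F)[cH:1][c:10](=[O:8])[cH:6]1` the bonds that have to be made are O3-C4 and C10-C6; every other change is one of bond order. The step drawn here, read from left to right, is a [4+2] cycloaddition of an alpha-oxoketene with an alkyne to a 4H-pyran-4-one.

The first partner, `[O:8]=[C:10]=[CH:1][C:2](=[O:3])C(F)F`, is an alpha-oxoketene. C10 is the central carbon of the ketene, doubly bonded both to O8 and to C1. C1 carries one hydrogen and is joined to the ketone carbon C2, whose oxygen is O3. C2 also bears a difluoromethyl group. The second partner, `[CH:6]#[C:4]C`, is propyne. Its triple bond C4-C6 joins C4, which bears the methyl group, to C6, the terminal carbon with its one hydrogen.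

The chain O3, C2, C1, C10 gives four atoms to the new ring, and the alkyne gives two. The new bonds join the ends of these two units: O3 goes to the methyl-bearing C4, and C10 goes to the hydrogen-bearing C6. Along the chain the drawn bonds shift. O3-C2, the double bond of the ketone, drops to a single bond. C2-C1, a single bond in the oxoketene, rises to a double bond. C1-C10 drops to a single bond. C4-C6 is triple in the alkyne and double in the product. O8-C10 is drawn double on both sides, first in the ketene and then in the ring ketone, with O8 outside the ring.

The product, `C[c:4]1[cH:6][c:10](=[O:8])[cH:1][c:2](C(F)F)[o:3]1`, is a six-membered ring with one oxygen atom in it and a carbonyl group across the ring from that oxygen. Its ring runs O3, C2, C1, C10, C6, C4 and back to O3. These drawings fix which atoms are bonded at the two ends of the step; they are silent on how far O3-C4 and C10-C6 have come at any point between those ends. As drawn, the two atoms beside O3 carry the substituents: C2 the difluoromethyl group and C4 the methyl group. C1 and C6 each carry one hydrogen, and both stand next to C10.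

At B3LYP-D3(BJ)/def2-SVP in the gas phase: electronic energies, counted from the complex of the two partners; a bond's progress is the share made of its change in Wiberg bond order between the path's two ends. 17.0 kcal/mol is the barrier, -57.2 kcal/mol the reaction energy. The saddle point in numbers: O3-C4 2.36 Å (bond order 0.11) and C10-C6 1.98 Å (bond order 0.40). There the two forming bonds have come 24% of their way on the mean; in its class, 244 steps computed alike, the median is 24% and eight of ten lie between 15% and 27%: this step lies inside that span. Up to a reaction energy of -58.4 kcal/mol, their median, these steps make up the more downhill half, with saddle points at a median of 23%; the other half at 25%: in this class the bonds have come less far at the saddle points of the more downhill steps; this step is of the less downhill half. Three classes, computed alike and ordered by their median reaction energies, each with that median and, behind it, the median of how far the bonds have come at its saddle points: this step's own class, 244 steps: -58.4 kcal/mol, 24%; 157 steps of the kind a Diels-Alder reaction of a 2-pyrone with an alkyne: -31.9 kcal/mol, 33%; 210 steps of the kind an electrocyclic ring opening of a cyclobutene: -9.5 kcal/mol, 45%. Over the steps of this step's class the bond in O3-C4's place is the further along at the saddle point in 0 of every 100, the one in C10-C6's place in 67; in 33 the two are level or no call can be made; in this step C10-C6 is the further along. On a next step of this step's class allow for 9 points to either side of the class's median: eight of ten or more of its steps lie within that; less far the more downhill that next step is.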